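`Clc1ccc([C@@H:7]2[CH:2]=[CH:5][O:6]2)cc1`

Which bonds among O6, C5, C2 and C7 have to be made and broken in `Clc1ccc([C@@H:7]2[CH:2]=[CH:5][O:6]2)cc1>>Clc1ccc(/[CH:7]=[CH:2]/[CH:5]=[O:6])cc1`?

As drawn, from left to right, this step is a four-electron ring opening of a 2H-oxete.

What is the molecule on the left? It is a four-membered ring of O6, C5, C2 and C7, with a double bond between C2 and C5 and with O6 joined to both C5 and C7. C7 is the saturated ring carbon: it carries one hydrogen and a para-chlorophenyl group, and it is a stereocentre as drawn. C2 and C5 carry one hydrogen each.

What is the molecule on the right? It is an open-chain unsaturated aldehyde. The chain runs from the para-chlorophenyl group through C7 and C2 to C5, and O6 stands at its end as the carbonyl oxygen. The aldehyde hydrogen sits on C5, and the alkene between C7 and C2 is drawn trans.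

Which bonds differ between the two sides? O6-C7 breaks. C2-C7 rises to a double bond, O6-C5 rises to a double bond, and C5-C2 drops to a single bond. No pair of atoms that is apart on the left is joined on the right. C7 is no longer a stereocentre on the right.

One set of geometries, optimised at B3LYP-D3(BJ)/def2-SVP, serves both levels; the comparison is of electronic energies in the gas phase; by reaction energy is meant the difference between the reactant and the product, each at its lowest located minimum.

This step's reaction energy is -34.1 kcal/mol at B3LYP-D3(BJ)/def2-SVP and -35.4 kcal/mol at B3LYP-D3(BJ)/def2-TZVP: a shift of -1.3 kcal/mol.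

In this class, with 319 steps counted, shifts run from -1.8 kcal/mol to -0.1 kcal/mol in eight cases of ten, with a median of -0.9 kcal/mol; this step is among those counted and lies inside that span.

For a further step in this class, take 0.9 kcal/mol off its reaction energy at B3LYP-D3(BJ)/def2-SVP to estimate the one at B3LYP-D3(BJ)/def2-TZVP, allowing 0.9 kcal/mol, as far as that span reaches from the median; the margin is on the shift between the two levels alone, not on how accurate either level is.

For this step the rule yields -34.1 kcal/mol less 0.9 kcal/mol, that is -35.0 kcal/mol, where B3LYP-D3(BJ)/def2-TZVP gives -35.4 kcal/mol; 0.4 kcal/mol apart, inside the margin. With the geometries unchanged, a better level, ωB97M-V/def2-TZVP, gives this step a reaction energy of -28.3 kcal/mol.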